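The groups on and next to the reacting atoms can be read directly from the step as drawn, `c1ccc(O[C@@H:3]([C:5]#[CH:2])[O:7][CH:1]=[CH2:6])cc1>>c1ccc(O[CH:3]=[C:5]=[CH:2][CH2:6][CH:1]=[O:7])cc1`. The step drawn here, read from left to right, is a propargyl Claisen-type [3,3]-sigmatropic rearrangement to an allene. In the reactant, C3 is a stereocentre bearing four different substituents: a hydrogen, a phenoxy group, an ethynyl group attached through C5, and the vinyloxy oxygen O7. The alkyne runs from C5 to the terminal carbon C2, which bears one hydrogen. The vinyl group runs from C1, which bears one hydrogen and is bonded to O7, to the methylene end C6. The phenoxy group stands on C3, and its oxygen and phenyl ring lie outside the set of reacting atoms. C6 and C2 are the two ends of a chain of atoms linked through C1, O7, C3 and C5. Between those ends, the new carbon-carbon bond C6-C2 forms, while O7-C3 breaks. Four further bonds change order: C1-O7 rises to a double bond, C3-C5 rises to a double bond, C6-C1 drops to a single bond, and C5-C2 drops from a triple to a double bond. At the saddle point, the six reacting atoms C1, O7, C3, C5, C2 and C6 form a ring. The product is an open chain in which O7 is the carbonyl oxygen of an aldehyde group at C1. The methylene carbon C6 links that group to C2, one end of the allene unit, and C3 at the other end bears the phenoxy group and one hydrogen. Gas phase, electronic energies, barriers from the reactant at its lowest located minimum; the geometries come from B3LYP-D3(BJ)/def2-SVP. This step's barrier is 26.6 kcal/mol at B3LYP-D3(BJ)/def2-SVP and 25.3 kcal/mol at B3LYP-D3(BJ)/def2-TZVP: it moves by -1.3 kcal/mol. That move has a median of -1.1 kcal/mol in its class (112 steps computed alike) and runs from -1.8 kcal/mol to +0.3 kcal/mol in eight of ten: this step lies inside that span. The barrier at B3LYP-D3(BJ)/def2-SVP with the class's median added came within 1.4 kcal/mol of the barrier at B3LYP-D3(BJ)/def2-TZVP in eight of ten or more of these steps: allow for as much on a next step of the class. Tried on this step: 25.5 kcal/mol expected, 25.3 kcal/mol found at B3LYP-D3(BJ)/def2-TZVP: off by 0.2 kcal/mol, inside the allowance.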